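The forecaster thought of one thing on seeing the structures: a four-membered ring that opens by rotation at its ends. I start there too, with `C[C:4]1=[CH:3][C:1](=O)[CH:9]1O` going to `C/[C:4]([CH:3]=[C:1]=O)=[CH:9]\O`.

Let me read the drawing. The ring holds four carbons: C1, C3, C4 and C9. C1 bears the carbonyl oxygen. C9 bears the hydroxyl group. C4 bears the methyl group. C9-C1 breaks. No new bond forms. C9-C4 rises to a double bond. C4-C3 drops to a single bond. C1-C3 rises to a double bond, so C1 ends with two double bonds, one to oxygen and one to C3. The product is an open chain.

Now the forecast. The forecaster reasoned that the carbonyl carbon takes part in the reshuffling of electrons and that this should ease the opening compared with a plain ring of this size. It reasoned that the open product would be stabilized by conjugation with its vinyl arm. The forecaster argued that the hydroxyl group on C9 would turn outward and that its lone pair should feed the breaking bond, which should take the barrier down further. On the geometry, the forecaster pictured C9-C1 stretched beyond a single bond but not yet to a nonbonded distance. The forecaster assumed that the ring would already be twisting and that the pi bonds would be partway through their reorganization. On the position, the forecaster reasoned that release of energy on opening should pull the saddle point one way and that the stretching needed before the new pi system pays off should pull it the other way. It should therefore sit in the middle.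

I go to the geometry. The calculation gives C9-C1 measuring 1.57 Å at the reactant end of the path. Then it gives C9-C1 measuring 2.08 Å at the transition state. As for the course of the path, the path has a single stage.

How far has the electron shuffle gone at that point? One convention is needed: the charges are IAO charges and the bond orders are of Wiberg's kind, in the IAO basis, at B3LYP-D3(BJ)/def2-SVP. The calculation gives C9-C1 with a bond order of 0.42 at the transition state, and C9-C1 has made 56% of its change in bond order. Around the rest of the ring it gives C9-C4 with a bond order of 1.28, C4-C3 with a bond order of 1.39 and C1-C3 with a bond order of 1.35.

What about charge at the two ends of the breaking bond? The calculation gives C9 with a charge of 0.04 e at the reactant end of the path and C1 with a charge of 0.34 e. At the saddle point it gives C9 with a charge of -0.02 e at the transition state and C1 with a charge of 0.35 e.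

Now the energies. Again a convention: the level is ωB97M-V/def2-TZVP//B3LYP-D3(BJ)/def2-SVP in the gas phase and the energies are given in electronic energy, unless something else is named; a barrier is counted from the minimum at the reactant end of the path. The calculation gives a barrier of 25.7 kcal/mol in electronic energy above the minimum at the reactant end of the path at ωB97M-V/def2-TZVP//B3LYP-D3(BJ)/def2-SVP in the gas phase. Across the methods, on this one geometry the barrier in electronic energy above the minimum at the reactant end of the path in the gas phase comes to 21.7 kcal/mol at B3LYP-D3(BJ)/def2-SVP, 24.9 kcal/mol at M06-2X/def2-TZVP and 25.7 kcal/mol at ωB97M-V/def2-TZVP. For the two ends of the path the calculation gives a reaction energy of 0.0 kcal/mol in electronic energy between the minima at the two ends of the path at ωB97M-V/def2-TZVP//B3LYP-D3(BJ)/def2-SVP in the gas phase.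

I take the verdicts one at a time. On the height: the blind forecast of 26.0 kcal/mol for the barrier in electronic energy above the minimum at the reactant end of the path at ωB97M-V/def2-TZVP//B3LYP-D3(BJ)/def2-SVP in the gas phase came out 0.3 kcal/mol too high, which counts as a hit. On the breaking bond: the blind forecast of 2.15 Å for C9-C1 at the transition state came out 0.07 Å too long, which counts as a hit. On where the saddle point sits: the blind forecast that the transition state would be central holds: the saddle point is central.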